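In `Clc1ccc(CC[S@H+:9][SiH2-:4])cc1>>Clc1ccc(CC[S:9][SiH3:4])cc1`, Si4-H9 is the bond to be made and S9-H9 the bond to be broken. As drawn, from left to right, this step is a shift of a hydrogen from sulfur to silicon in the Lewis adduct of a silylene with a single thiol molecule, the second half of the insertion into the S-H bond, computed in the gas phase.

What does the reactant hold at its two reacting atoms? S9 carries a formal positive charge and three bonds: one to Si4, one to H9, and one to a methylene carbon of a two-carbon chain. That chain ends on a benzene ring, and a chlorine stands on the ring carbon opposite the chain. Si4 carries a formal negative charge and two hydrogens of its own besides its bond to S9. The two formal charges stand on neighbouring atoms, and H9 is bonded to the positive one.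

Where does H9 end up? It leaves S9 and ends on Si4, the atom next to it.

What is new in the product? The new Si4-H9 bond gives silicon three hydrogens, S9 now bears Si4 and the chain alone, and both formal charges are gone.

Gas phase, electronic energies, barriers from the reactant at its lowest located minimum; the geometries come from B3LYP-D3(BJ)/def2-SVP. This step's barrier reads 17.5 kcal/mol at B3LYP/def2-SVP and 14.8 kcal/mol at B3LYP-D3(BJ)/def2-SVP, a move by -2.7 kcal/mol. For that change the class's median is +0.7 kcal/mol over 141 steps computed alike; eight of ten lie between -0.7 kcal/mol and +2.0 kcal/mol; this step lies under the lower end of that span. The allowance is larger than the size of the class's median move, +0.7 kcal/mol, and carries more weight; the barrier at B3LYP-D3(BJ)/def2-SVP of a next step computed alike is estimated by its barrier at B3LYP/def2-SVP with the class's median added, give or take 1.4 kcal/mol: for eight of ten or more of the counted steps the allowance was enough. Left as they are, this step's two barriers are 2.7 kcal/mol apart; the sum with the median, 18.2 kcal/mol, is 3.4 kcal/mol off, outside the allowance; here the barrier at B3LYP/def2-SVP taken as it is lies nearer than the sum. This step is not among the 141 steps counted.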